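`COC(=O)O[C:2](=[CH2:8])[CH2:6][O:4][C:5](C)=[S:3]`

S3-C8 is the bond to be made and O4-C6 the bond to be broken in the reaction `COC(=O)O[C:2](=[CH2:8])[CH2:6][O:4][C:5](C)=[S:3]>>COC(=O)O[C:2]([CH2:8][S:3][C:5](C)=[O:4])=[CH2:6]`. As drawn, from left to right, this step is a [3,3] rearrangement of an O-allylic thiono compound to the S-allylic thiolo compound, drawn as one step. The reactant `[CH2:8]=[C:2]([CH2:6][O:4][C:5](C)=[S:3])OC(=O)OC` carries a thiocarbonyl group, with C5 double-bonded to S3, and O4 links C5 to the methylene carbon C6. C6 is attached to C2, the inner carbon of a terminal alkene whose outer carbon is the methylene carbon C8. S3, C5, O4, C6, C2 and C8 make up a chain of six atoms with S3 and C8 at its ends. The new bond S3-C8 joins these ends, and O4-C6 breaks. In the same step C5-O4 rises to a double bond, S3-C5 drops to a single bond, C6-C2 rises to a double bond and C2-C8 drops to a single bond. The product `[CH2:6]=[C:2]([CH2:8][S:3][C:5](C)=[O:4])OC(=O)OC` is an isomer of the reactant, a thioester in which S3 links the carbonyl carbon C5 to C8 and C6 is the terminal methylene carbon of the alkene. C2 bears the oxygen of a methyl carbonate group, and C5 bears a methyl group. In this class one molecule becomes another; both reaction energies are differences between the reactant and the product, each at its lowest located minimum, product side less reactant side; energies, geometries and harmonic frequencies alike come from B3LYP-D3(BJ)/def2-SVP, gas phase; each species counts as an ideal gas at 1 atm, 298.15 K. The electronic reaction energy of this step, -14.5 kcal/mol, becomes -14.6 kcal/mol in free energy: the correction amounts to -0.1 kcal/mol. The correction splits into -0.7 kcal/mol from zero-point energy and thermal enthalpy and +0.6 kcal/mol from the entropy term. Over all 14,077 computed steps in which one molecule becomes another, whatever their class, none larger than 26 non-hydrogen atoms, the middle one of the corrections is 0.0 kcal/mol; four in five stay between -1.7 kcal/mol and +2.8 kcal/mol; so a step of no known class is estimated by its electronic reaction energy unchanged, with 2.8 kcal/mol as the margin. -1.0 kcal/mol is the median correction of 344 counted steps of this one class; four in five of them lie from -1.8 kcal/mol to -0.2 kcal/mol; the step told here stands over that range. The class's rule gives a further step's reaction energy in free energy as its electronic reaction energy less 1.0 kcal/mol, give or take 0.8 kcal/mol, that range's farthest reach from its median; such a margin covers the correction alone and says nothing of how accurate either reaction energy is. Here the rule by the count of molecules leaves -14.5 kcal/mol as it stands, and the calculation gives -14.6 kcal/mol: a gap of 0.1 kcal/mol, inside that rule's margin of 2.8 kcal/mol. With the class's median instead, -14.5 kcal/mol less 1.0 kcal/mol makes -15.5 kcal/mol, 0.9 kcal/mol away from the computed -14.6 kcal/mol, outside the class's margin of 0.8 kcal/mol; of the two the rule by the count of molecules lands nearer.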